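Which bonds have to be broken, and which have to change their order, in `CC(=O)N(C)c1ccccc1[C:8]1=[CH:7][C:5](=[O:9])[C:3](=[O:2])[O:6]1>>CC(=O)N(C)c1ccccc1[C:8]([CH:7]=[C:5]=[O:9])=[O:6].[C-:3]#[O+:2]`?

The step drawn here, read from left to right, is a loss of carbon monoxide from a furan-2,3-dione to an alpha-oxoketene.

What does the reactant hold at its reacting atoms? `CC(=O)N(C)c1ccccc1[C:8]1=[CH:7][C:5](=[O:9])[C:3](=[O:2])[O:6]1` contains a five-membered ring made of C8, C7, C5, C3 and O6. C8 and C7 are joined by a double bond, and C7 bears the one hydrogen on that ring. C5 carries O9 and C3 carries O2, each by a double bond, and these two carbonyl carbons are neighbours in the ring. O6 is the ring oxygen, placed between C3 and C8.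

What sits on the ring beyond these atoms? C8 bears a benzene ring. On the benzene carbon next to the one attached to C8 stands a nitrogen that carries a methyl group and an acetyl group. None of the atoms of this side chain carries a label, and the drawn reaction leaves them as they are.

Which atoms leave? C3 goes, with O2 still on it. O6-C3 and C3-C5 break, and these are the two ring bonds at C3, so the five-membered ring opens. C3-O2 rises to a triple bond in the carbon monoxide `[C-]#[O+]`. As drawn, no bond forms between atoms that were apart.

What is new in the fragment that stays behind? In `CC(=O)N(C)c1ccccc1[C:8](=[O:6])[CH:7]=[C:5]=[O:9]`, O6-C8 rises to a double bond, C7-C8 drops to a single bond and C5-C7 rises to a double bond. C8 is now a ketone carbon bearing the benzene ring and C7, while C5 is the ketene carbon, doubly bonded to both C7 and O9.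

The geometries come from B3LYP-D3(BJ)/def2-SVP; the barriers, electronic energies in the gas phase, count from the reactant at its lowest located minimum. The barrier of this step: 28.2 kcal/mol at B3LYP-D3(BJ)/def2-SVP; 24.6 kcal/mol at B3LYP-D3(BJ)/def2-TZVP; the move, -3.6 kcal/mol. For that change the class's median is -3.4 kcal/mol over 219 steps computed alike; eight of ten lie between -4.3 kcal/mol and -2.9 kcal/mol; this step lies inside that span. The barrier at B3LYP-D3(BJ)/def2-SVP with the class's median added came within 0.9 kcal/mol of the barrier at B3LYP-D3(BJ)/def2-TZVP in eight of ten or more of these steps: allow for as much on a next step of the class. For this step too the sum came within the allowance: 24.8 kcal/mol, 0.2 kcal/mol from its barrier at B3LYP-D3(BJ)/def2-TZVP.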